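`C=CC[N+:4](=[CH2:1])[O-:8].CO[C:5]#[CH:3]`

Every nitrone here has a methylene end at C1 and an oxygen at O8, and both are joined to N4, which bears the group that varies. As drawn, N4 carries a positive charge and O8 a negative one. The alkyne partner is the same throughout, `[CH:3]#[C:5]OC`: C5 bears a methoxy group and C3 bears a terminal hydrogen. The reaction of the allyl member, `C=CC[N+:4](=[CH2:1])[O-:8].CO[C:5]#[CH:3]>>C=CC[N:4]1[CH2:1][C:5](OC)=[CH:3][O:8]1`, stands for all five. C1-C5 forms and O8-C3 forms, and the reacting atoms make a ring of five atoms at the transition state. In the drawn product the ring holds N4, C1, C5, C3 and O8, with a double bond between C5 and C3.

What differs between the members? The varied group is joined directly to N4, and the reacting atoms C1 and O8 are its neighbours' neighbours. The allyl member `C=CC[N+:4](=[CH2:1])[O-:8]`, the (methoxycarbonyl)methyl member `[CH2:1]=[N+:4]([O-:8])CC(=O)OC` and the ethyl member `[CH2:1]=[N+:4]([O-:8])CC` all put a methylene carbon on N4. Beyond that carbon, the allyl group continues to a double bond, the other chain to an ester group, and the ethyl group to a methyl group. The phenyl member `[CH2:1]=[N+:4]([O-:8])c1ccccc1` and the cyclopropyl member `[CH2:1]=[N+:4]([O-:8])C1CC1` put a ring carbon straight on N4.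

What should such a group do to the cycloaddition? The forecaster reasoned that the methoxy group would make the alkyne electron-rich. It argued that the filled alkyne orbital would then feed the empty orbital of the nitrone. A group on N4 that lowers that orbital should ease the reaction, and a group that pushes electrons onto the nitrone should make it harder. The forecaster expected the lowest barrier for the (methoxycarbonyl)methyl member. It reasoned that the ester group would withdraw electrons through the bonds and give the most electrophilic nitrone. The forecaster judged that the phenyl group would delocalize the nitrone system and lower its accepting orbital. That should place the phenyl member second. The forecaster thought that the double bond of the allyl group would pull slightly and leave that member in the middle. The cyclopropyl group should donate somewhat through its bent bonds and stand above allyl. The forecaster argued that the ethyl group would be the purest donor and have the highest barrier.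

How high are the barriers? Barriers are counted from the separated molecules; unless something else is named they are given in electronic energy, in the gas phase, at ωB97M-V/def2-TZVP//B3LYP-D3(BJ)/def2-SVP. The blind forecast that the barriers would rise in the order the (methoxycarbonyl)methyl member, the phenyl member, the allyl member, the cyclopropyl member and the ethyl member does not hold: in rising order of the barrier in electronic energy above the separated molecules at ωB97M-V/def2-TZVP//B3LYP-D3(BJ)/def2-SVP in the gas phase: the phenyl member, 10.8 kcal/mol; the (methoxycarbonyl)methyl member, 12.2 kcal/mol; the allyl member, 13.6 kcal/mol, and the ethyl member, 14.1 kcal/mol, and the cyclopropyl member, 14.2 kcal/mol, about the same. The spread across the series comes to a range of 3.4 kcal/mol between the lowest and the highest value of the barrier in electronic energy above the separated molecules at ωB97M-V/def2-TZVP//B3LYP-D3(BJ)/def2-SVP in the gas phase in the series. Beside it stands a range of 3.6 kcal/mol between the lowest and the highest value of the barrier in electronic energy above the separated molecules at B3LYP-D3(BJ)/def2-SVP in the gas phase in the series.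

Each member also has a reaction energy, which compares the ring product with the two starting molecules. In rising order of the reaction energy in electronic energy between the separate, relaxed molecules of the two sides at ωB97M-V/def2-TZVP//B3LYP-D3(BJ)/def2-SVP in the gas phase: the phenyl member, -57.4 kcal/mol, and the (methoxycarbonyl)methyl member, -57.2 kcal/mol, about the same; the allyl member, -55.1 kcal/mol, and the cyclopropyl member, -55.0 kcal/mol, and the ethyl member, -54.6 kcal/mol, about the same. Does the reaction energy go along with the barrier here? Among the five members, in every pair that differs in both, the lower barrier in electronic energy above the separated molecules at ωB97M-V/def2-TZVP//B3LYP-D3(BJ)/def2-SVP in the gas phase goes with the lower reaction energy between the separate, relaxed molecules of the two sides; in one further pair the barrier differs though the reaction energy does not.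

The geometry of the saddle point is the next question. Two distances describe it, those of the two bonds that form. The optimised structures show 2.12 Å for C1-C5 and 2.26 Å for O8-C3 at the transition state of the allyl member, and 2.15 Å for C1-C5 and 2.26 Å for O8-C3 at the transition state of the (methoxycarbonyl)methyl member. Alongside come 2.16 Å for C1-C5 and 2.31 Å for O8-C3 at the transition state of the phenyl member, 2.09 Å for C1-C5 and 2.28 Å for O8-C3 at the transition state of the cyclopropyl member, and 2.11 Å for C1-C5 and 2.25 Å for O8-C3 at the transition state of the ethyl member. And the C1-C5 distance at the transition state? Among the five members, in every pair that differs in both, the lower barrier in electronic energy above the separated molecules at ωB97M-V/def2-TZVP//B3LYP-D3(BJ)/def2-SVP in the gas phase goes with the longer C1-C5 distance at the transition state; in two further pairs the barrier differs though that distance does not.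

Bond order offers a second view of the same geometries; by bond order is meant the Wiberg bond order in the IAO basis, at B3LYP-D3(BJ)/def2-SVP. How evenly do the bonds change? The calculation assigns a synchronicity of 0.84 at the transition state of the allyl member and a synchronicity of 0.86 at the transition state of the (methoxycarbonyl)methyl member. Alongside come a synchronicity of 0.82 at the transition state of the phenyl member, a synchronicity of 0.81 at the transition state of the cyclopropyl member, and a synchronicity of 0.84 at the transition state of the ethyl member.

How far have the two forming bonds come? The two forming bonds have made 30% of their change in bond order on average at the transition state of the allyl member, and the two forming bonds have made 29% of their change in bond order on average at the transition state of the (methoxycarbonyl)methyl member. In the same way, the two forming bonds have made 27% of their change in bond order on average at the transition state of the phenyl member, the two forming bonds have made 31% of their change in bond order on average at the transition state of the cyclopropyl member, and the two forming bonds have made 31% of their change in bond order on average at the transition state of the ethyl member. The transition state is early in all five members.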